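The forecaster pictured cyanamide laid over the central carbon-carbon bond of the diimine, so that a ring of reacting atoms would close through the amino hydrogen and the nitrile nitrogen. The structures are `[H]/N=[CH:6]\[CH:9]=N\[H]` and `[NH2:8][C:3]#[N:1]`, and the products are `N=[CH2:6]` and `[H]/N=[CH:9]/[N:1]=[C:3]=[NH:8]`. Read off these drawings, two bonds form, H8-C6 and N1-C9, and two bonds break, N8-H8 and C9-C6.

On the barrier, the forecaster reasoned that cutting a sigma bond between two conjugated trigonal carbons should be costly. It reasoned that C9 would have to accept a nucleophile with nothing to expel but a carbon fragment. It reasoned that C6 would have to become a carbanion-like or carbene-like centre able to pick up the proton. The forecaster thought that the nearly linear unit from N8 over C3 to N1 would have to bend to reach both ends of the bond. The forecaster judged the nitrile nitrogen to be a weak nucleophile and judged the amino hydrogen to be only moderately acidic. From these points a very high barrier was expected.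

On the look of the transition state, the forecaster assumed that the products would lie above the reactants and argued that the saddle point should therefore be shifted toward them. C9-C6 was expected to be stretched substantially beyond its length in the reactant. The forecaster thought that C6 would become basic only once the carbon-carbon bond had loosened, so that the hydrogen should be moved only moderately away from N8. With the heavy-atom bond expected to be well broken and the hydrogen expected to be in flight, the forecaster concluded that the transition state would be late.

The energies are electronic energies at B3LYP-D3/TZVP in the gas phase, each side as the set optimised it, each molecule on its own: the energies and the saddle point come from the RGD1 data set, which assigned the saddle point to this reaction with a trained classifier and reports no path followed from it at a DFT level. Ours are the bond orders (Wiberg, IAO basis) and the IAO charges, at B3LYP-D3(BJ)/def2-SVP on the set's geometries.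

At the computed saddle point the reacting atoms form a ring of six atoms. The geometry question comes with the bond between the two carbons, and the optimised structure has C9-C6 measuring 2.10 Å at the transition state. On that distance: the forecast of 2.00 Å for C9-C6 was 0.10 Å too short, which counts as a hit. The hydrogen is placed by two distances, and the structure shows N8-H8 measuring 1.55 Å and H8-C6 measuring 1.21 Å. The forecast of 1.25 Å for N8-H8 was 0.30 Å too short. The remaining contact of the ring is N1-C9 measuring 2.36 Å.

The bond orders describe the same picture in another measure. For the two forming bonds, the bond order of H8-C6 at the transition state, 0.64, is larger than that of N1-C9, 0.19. For the two breaking bonds, the bond order of N8-H8 at the transition state, 0.23, is smaller than that of C9-C6, 0.36. Inside the cyanamide unit the analysis finds N8-C3 with a bond order of 1.49 at the transition state and C3-N1 with a bond order of 2.42. Expressed as shares of the change between reactant and product, N8-H8 has made 74% of its change in bond order, and H8-C6 has made 68% of its change in bond order. Likewise C9-C6 has made 65% of its change in bond order, and N1-C9 has made 17% of its change in bond order. At the transition state, C9-C6 is further along than N1-C9. As a mean, the four forming and breaking bonds have made 56% of their change in bond order on average at the transition state. Concerning the position of the saddle point between the two sides, the blind forecast that the transition state would be late does not hold: the transition state is central.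

The energies come next. The two sides differ by a 6.0 kcal/mol reaction energy. For the back reaction the calculation gives a reverse barrier above the separate products that comes to 77.6 kcal/mol. In the forward direction the saddle point stands as an 83.6 kcal/mol barrier above the separate reactants. Against this height, the blind forecast of 80.0 kcal/mol for the barrier was 3.6 kcal/mol too low. A second calculation, at the more reliable ωB97M-V/def2-TZVP//B3LYP-D3(BJ)/def2-SVP and with each molecule at its lowest located minimum, gives this step a forward barrier of 94.0 kcal/mol.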